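`CC(=O)[N-:6]/[N+:7](C)=[N:3]/C.CC(=O)O[CH:9]=[CH2:1]`

Which bonds have to be made here, and which have to lose a bond order? Keep your eye on N3-C9, N6-C1, N3-N7 and C9-C1 in the reaction as drawn: `CC(=O)[N-:6]/[N+:7](C)=[N:3]/C.CC(=O)O[CH:9]=[CH2:1]>>CC(=O)O[C@H:9]1[N:3](C)[N:7](C)[N:6](C(C)=O)[CH2:1]1`. The step drawn here, read from left to right, is a 1,3-dipolar cycloaddition of an azimine to an alkene.

What do you have on the left? One molecule is `C/[N:3]=[N+:7](\C)[N-:6]C(C)=O`, a chain of three nitrogens, N6, N7 and N3. N6 carries the acetyl group and the formal negative charge. N7, in the middle, carries a methyl group and the formal positive charge, and it is double-bonded to N3. N3 carries the other methyl group. The partner is vinyl acetate, `[CH2:1]=[CH:9]OC(C)=O`. Its double bond runs between C9 and C1. C9 bears the acetate oxygen and one hydrogen, and C1 is the methylene end, with two hydrogens.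

Now, which atom bonds to which? The two ends of the nitrogen chain meet the two ends of the alkene. N3, the end with the methyl group, meets C9, the carbon with the acetate oxygen, and N3-C9 forms. N6, the end with the acetyl group, meets C1, and N6-C1 forms. N3-N7 drops to a single bond, and C9-C1 drops to a single bond. The transition state of this step has the endo shape.

What is new in the product? It has a five-membered ring of three nitrogens and two carbons, and N6 and N7 carry no formal charge. C9 is now a stereocentre, drawn with one configuration, and bears the acetate oxygen, one hydrogen, N3 and C1.

Barriers from the separated molecules, in electronic energy, in the gas phase, on geometries optimised at B3LYP-D3(BJ)/def2-SVP. From M06-2X/def2-TZVP to ωB97M-V/def2-TZVP this step's barrier goes from 16.9 kcal/mol to 16.7 kcal/mol: by -0.2 kcal/mol. That move has a median of -0.6 kcal/mol in its class (154 steps computed alike) and runs from -1.4 kcal/mol to +0.2 kcal/mol in eight of ten: this step lies inside that span. A next step of this class computed alike: its barrier at M06-2X/def2-TZVP plus the class's median, give or take 0.8 kcal/mol, is what to expect at ωB97M-V/def2-TZVP: it held in eight of ten or more of these steps. On this step itself 16.9 kcal/mol with the median added gives 16.3 kcal/mol, 0.4 kcal/mol from the 16.7 kcal/mol at ωB97M-V/def2-TZVP: within that allowance.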